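The bonds at stake in `CCC(C)(C)[C:9]#[CH:1].C1CO[BH:8]O1>>CCC(C)(C)/[CH:9]=[CH:1]/[B:8]1OCCO1` are C1-B8 and C9-H8, which form, and B8-H8, which breaks. As drawn, from left to right, this step is a hydroboration of an alkyne by a free monomeric borane, boron and hydrogen adding to one side over four centres. Partner A is `[CH:1]#[C:9]C(C)(C)CC`, which bears C1 and C9, and partner B is `[BH:8]1OCCO1`, which bears H8 and B8. C1 is the terminal alkyne carbon and carries one hydrogen. C9 is joined to a quaternary carbon bearing two methyl groups and an ethyl group. C1-C9 is drawn triple on the left and double on the right. Partner B is a five-membered ring. B8 carries two ring oxygens besides H8. The drawing puts boron on C1, the terminal carbon, and the former H8 on C9, the carbon next to the quaternary centre.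

What has to be known? Does the path pass through an intermediate? Which partner gives electrons? How high is the climb? On the path itself, the path has a single stage.

How long are the three bonds at the transition state? The optimised structure has lengths of 1.74 Å for C1-B8 and 1.71 Å for C9-H8 and 1.27 Å for B8-H8 at the transition state. The breaking bond enters the path with B8-H8 at 1.20 Å at the reactant end of the path. The new bonds leave it with C1-B8 at 1.54 Å at the product end of the path and C9-H8 at 1.10 Å.

By bond order is meant the Wiberg bond order in the IAO basis, by charge the IAO charge, at B3LYP-D3(BJ)/def2-SVP. Which of the two new bonds has come further? At the transition state, C1-B8 is further along than C9-H8. In figures, C1-B8 has made 55% of its change in bond order at the transition state, and C9-H8 has made 17% of its change in bond order. For the breaking bond, B8-H8 has made 30% of its change in bond order. On average the three forming and breaking bonds stand at 34% of their change in bond order, and this is an early transition state. The carbon-carbon link shows a bond order of 2.21 for C1-C9 at the transition state.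

Which partner gives electrons? Do the frontier orbitals of the separate partners bear on this? The gap from the HOMO of partner B to the LUMO of partner A at B3LYP-D3(BJ)/def2-SVP, 9.1 eV, is larger than the gap from the HOMO of partner A to the LUMO of partner B at B3LYP-D3(BJ)/def2-SVP, 8.1 eV. At the saddle point itself, partner A has given up 0.25 e of charge at the transition state, and partner B has taken up 0.25 e of charge at the transition state.

How high is the climb? What follows is electronic energy at B3LYP-D3(BJ)/def2-TZVP on geometries from B3LYP-D3(BJ)/def2-SVP in the gas phase, with each barrier counted from the separated molecules, wherever nothing else is named. The calculation gives a barrier of 33.4 kcal/mol at B3LYP-D3(BJ)/def2-TZVP//B3LYP-D3(BJ)/def2-SVP in the gas phase, in electronic energy, above the separated molecules. Where does the step end? The two partners go over to the product `CCC(C)(C)/C=C/B1OCCO1` with a -47.7 kcal/mol reaction energy at B3LYP-D3(BJ)/def2-TZVP//B3LYP-D3(BJ)/def2-SVP in the gas phase, in electronic energy, between the separate, relaxed molecules of the two sides.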